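The bonds that change can be read from the labelled reaction `N/[C:3](=[CH:5]\O)[CH2:1][CH:2]=O>>N[C:3]([CH:5](O)[CH:2]=O)=[CH2:1]`. As drawn, the reactant is an open chain in which an amino-substituted enol is joined through a methylene group to an aldehyde. The formyl group leaves the methylene carbon and arrives at the hydroxyl-bearing carbon: C1-C2 breaks and C5-C2 forms. At the transition state the reacting atoms form a ring of four atoms.

The IAO charges on the labelled atoms, at B3LYP-D3(BJ)/def2-SVP, in e, each at the reactant end of the path, at the transition state and at the product end: C2 0.27, 0.21, 0.26; C1 -0.29, -0.38, -0.42; C3 0.07, 0.20, 0.12; C5 -0.04, -0.02, 0.04. C3 is the carbon that bears the amino group and stands between the methylene carbon and the enol carbon; in the calculation, on the way to the transition state C3 has become more positive by 0.13 e: the largest such shift among the labelled atoms.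

Bond by bond, the Wiberg order (IAO basis, at B3LYP-D3(BJ)/def2-SVP) at the reactant end of the path, the transition state, the product end: C5-C2 0.02, 0.59, 0.95; C1-C2 0.99, 0.60, 0.01; C1-C3 0.99, 1.16, 1.78; C3-C5 1.70, 1.13, 0.96. Both of the bonds that form or break end at C2, the carbonyl carbon of the migrating formyl group, and among the bonds that form or break the one furthest along at the transition state is C5-C2, which forms, at 61% of its change in bond order; the one least far along is C1-C2, which breaks, at 39%. Over the bonds that form or break (C5-C2 and C1-C2), and not over those that only change their order, the synchronicity at the transition state comes to 0.78; at 1 all of them would have gone through the same share of their change in bond order. C1-C2 makes up 59% of the stretching of the two forming and breaking bonds in the transition state's imaginary mode (740i cm-1): the largest share. C3 is the one atom at which the double bond of the reactant and the double bond of the product meet, the double bond being drawn toward the hydroxyl-bearing carbon on one side of the equation and toward the terminal methylene group on the other. Reactant end of the path, transition state, product end: in that order, the sum of the Wiberg orders of the changing bonds that end at one atom: C3 (C1-C3 and C3-C5): 2.69, 2.29, 2.74, the transition state's the lowest of the three. For this migration of the formyl group across the amino-substituted carbon the calculation gives a 46.5 kcal/mol barrier in electronic energy above the minimum at the reactant end of the path at ωB97M-V/def2-TZVP//B3LYP-D3(BJ)/def2-SVP in the gas phase.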